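`Cl[C:5]1=[CH:7]C[CH:2]=[CH:3]1.FC(F)[CH:4]=[O:6]`

Study notes on one step. Chlorine sits on C5, bonded to C7 and C3 in the five-membered ring. A methylene links C7 and C2. The difluoromethyl group sits on C4, the carbonyl carbon, double-bonded to O6. Drawn out: `Cl[C:5]1=[CH:7]C[CH:2]=[CH:3]1.FC(F)[CH:4]=[O:6]>>FC(F)[C@@H:4]1[C@H:7]2C[C@H:2]([CH:3]=[C:5]2Cl)[O:6]1`. As drawn, from left to right, this step is a hetero-Diels-Alder reaction of a diene with a heterodienophile.

Two bonds form, C7-C4 and C2-O6. C4-O6 drops to a single bond. C7-C5 and C3-C2 drop to single bonds too, and C5-C3 rises to a double bond. The path studied is endo, and at the transition state the reacting atoms form a ring of six atoms.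

From these structures the forecaster reasoned that the difluoromethyl group should pull the empty carbonyl orbital down and make the aldehyde a better acceptor. That should put the barrier below that of a plain aldehyde partner. The chlorine on C5 was expected to have a small effect, sitting on an internal diene carbon. The forecaster argued that the carbon-oxygen pi bond should be harder to give up than an all-carbon partner's, and that the barrier should stay ordinary for a carbonyl dienophile. For the whole step, the forecaster reasoned that giving up a carbonyl pi bond for a carbon-oxygen sigma bond should pay less than the alkene case. It expected the bicyclic product to hand some of that gain back.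

Now the barrier itself, and first the convention: here the level is ωB97M-V/def2-TZVP//B3LYP-D3(BJ)/def2-SVP in the gas phase, energies are told in electronic energy and a barrier is measured from the separated molecules, save where something else is named. The calculation gives a barrier of 12.6 kcal/mol in electronic energy above the separated molecules at ωB97M-V/def2-TZVP//B3LYP-D3(BJ)/def2-SVP in the gas phase. The blind forecast of 20.0 kcal/mol for the barrier in electronic energy above the separated molecules at ωB97M-V/def2-TZVP//B3LYP-D3(BJ)/def2-SVP in the gas phase was 7.4 kcal/mol too high.

Bare electronic energy is the first kind of several, and I go through them in turn. Next comes a barrier of 14.9 kcal/mol in electronic energy with zero-point energy above the separated molecules at ωB97M-V/def2-TZVP//B3LYP-D3(BJ)/def2-SVP in the gas phase. One rung on, the saddle point stands at a barrier of 14.0 kcal/mol in enthalpy above the separated molecules at ωB97M-V/def2-TZVP//B3LYP-D3(BJ)/def2-SVP in the gas phase. The ladder continues with a barrier of 28.7 kcal/mol in free energy (harmonic, 1 atm) above the separated molecules at ωB97M-V/def2-TZVP//B3LYP-D3(BJ)/def2-SVP in the gas phase.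

The treatment of low modes after Grimme gives each vibration an entropy between that of a harmonic oscillator and that of a free rotor, closer to the rotor the softer the vibration, while zero-point energy and enthalpy stay harmonic. That treatment yields a barrier of 28.9 kcal/mol in free energy (low modes after Grimme, 1 atm) above the separated molecules at ωB97M-V/def2-TZVP//B3LYP-D3(BJ)/def2-SVP in the gas phase. Swapping the standard state turns the two counts into a barrier of 26.8 kcal/mol in free energy (harmonic, 1 M) above the separated molecules at ωB97M-V/def2-TZVP//B3LYP-D3(BJ)/def2-SVP in the gas phase and a barrier of 27.0 kcal/mol in free energy (low modes after Grimme, 1 M) above the separated molecules at ωB97M-V/def2-TZVP//B3LYP-D3(BJ)/def2-SVP in the gas phase.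

All of that starts from the separated molecules. The two partners also form a complex, and that minimum makes a second starting point. The same saddle point, seen from there, stands at a barrier of 17.3 kcal/mol in electronic energy above the complex of the two partners at ωB97M-V/def2-TZVP//B3LYP-D3(BJ)/def2-SVP in the gas phase. Its free-energy counterpart is a barrier of 21.4 kcal/mol in free energy (harmonic, 1 atm) above the complex of the two partners at ωB97M-V/def2-TZVP//B3LYP-D3(BJ)/def2-SVP in the gas phase.

How far apart do the two zeros lie? Counted from the complex of the two partners the barrier in electronic energy at B3LYP-D3(BJ)/def2-SVP in the gas phase is 7.6 kcal/mol higher than counted from the separated molecules. Keep basis-set superposition in mind: with a double-zeta basis, partners that sit close use each other's basis functions, so the complex and the saddle point both come out a few kcal/mol too low relative to the separated molecules.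

Where does the step lead? The step carries a -19.1 kcal/mol reaction energy in electronic energy between the separate, relaxed molecules of the two sides at ωB97M-V/def2-TZVP//B3LYP-D3(BJ)/def2-SVP in the gas phase. The blind forecast of -15.0 kcal/mol for the reaction energy in electronic energy between the separate, relaxed molecules of the two sides at ωB97M-V/def2-TZVP//B3LYP-D3(BJ)/def2-SVP in the gas phase was 4.1 kcal/mol too high. The path shows a -14.5 kcal/mol reaction energy in electronic energy between the minima at the two ends of the path at ωB97M-V/def2-TZVP//B3LYP-D3(BJ)/def2-SVP in the gas phase. The same path shows a -10.5 kcal/mol reaction energy in electronic energy between the minima at the two ends of the path at B3LYP-D3(BJ)/def2-SVP in the gas phase.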